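The forecaster saw only the structures, the bonds that change, the level and the medium, and it saw no number from the calculation. The step on the page is `C[S:8][O:3][C@@H:4](c1ccc(Cl)cc1)[C:9]#[CH:6]>>C[S@:8]([CH:6]=[C:9]=[CH:4]c1ccc(Cl)cc1)=[O:3]`. As drawn, from left to right, this step is a [2,3]-sigmatropic rearrangement of a propargylic sulfenate to an allenyl sulfoxide.

Follow the atoms as you would on any scheme. On the left, S8 carries a methyl group and is bonded to O3. O3 is bonded to C4, which carries a hydrogen and the para-chlorophenyl ring. C4 is joined to C9, and C9 is triple-bonded to C6, the alkyne end. On the right, S8 is bonded to the methyl group, to O3 and to C6, and C6, C9 and C4 make up the allene, with the ring still on C4. As drawn, C6-S8 forms and C4-O3 breaks. O3-S8 rises to a double bond, and so does C9-C4. C6-C9 goes from a triple bond to a double bond.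

The forecaster pictured a closed loop of electrons running over O3, C4, C9, C6 and S8. It reasoned that the chlorophenyl ring on C4 would steady any positive character there. The forecaster argued that a weak sulfur-oxygen single bond and an alkyne would be traded for a strong sulfoxide bond and a conjugated aryl allene. That trade should make the step strongly downhill, so the transition state should come early and should look like the sulfenate. The forecaster expected the loop, the aryl ring and the driving force to keep the barrier down. At the transition state, C4-O3 should be stretched but not yet gone. The forecaster reasoned that the large sulfur atom would keep C6-S8 long at that point.

Now the calculation. Its saddle point has a single imaginary frequency of 230i cm-1, and the path has a single stage. The breaking bond starts from a C4-O3 distance of 1.44 Å at the reactant end of the path, and the saddle point has a C4-O3 distance of 1.94 Å at the transition state. The forecast of 2.05 Å for C4-O3 was 0.11 Å too long, which counts as a hit. The new bond ends with a C6-S8 distance of 1.85 Å at the product end of the path, and the saddle point has a C6-S8 distance of 2.56 Å at the transition state. The forecast of 2.45 Å for C6-S8 was 0.11 Å too short, which counts as a hit.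

Energies come next, and a practical chemist wants those spelled out. Here the level is ωB97M-V/def2-TZVP//B3LYP-D3(BJ)/def2-SVP in the gas phase, energies are told in electronic energy and a barrier is measured from the minimum at the reactant end of the path, save where something else is named. For the whole step the calculation gives a reaction energy that comes to -5.3 kcal/mol between the minima at the two ends of the path, in electronic energy at ωB97M-V/def2-TZVP//B3LYP-D3(BJ)/def2-SVP in the gas phase. On the question of solvent, going from the gas phase to the SMD (solvation model based on density) continuum model of acetonitrile at B3LYP-D3(BJ)/def2-SVP, in electronic energy, moves the barrier, counted from the reactant at its lowest located minimum, by 0.2 kcal/mol: the two values count as about the same. For the other solvent, going from the gas phase to the SMD (solvation model based on density) continuum model of toluene at B3LYP-D3(BJ)/def2-SVP, in electronic energy, moves the barrier, counted from the reactant at its lowest located minimum, by 0.4 kcal/mol: the two values count as about the same. Next comes the height of the climb itself. One set of structures, the saddle point and the minima on both sides as optimised at B3LYP-D3(BJ)/def2-SVP, gives a barrier in electronic energy above the minimum at the reactant end of the path in the gas phase of 18.2 kcal/mol at B3LYP-D3(BJ)/def2-SVP, 16.7 kcal/mol at B3LYP/6-31G(d), 26.3 kcal/mol at M06-2X/6-311+G(d,p), 20.2 kcal/mol at PBE0-D3(BJ)/def2-SVP and 22.2 kcal/mol at ωB97M-V/def2-TZVP. The blind forecast of 18.0 kcal/mol for the barrier in electronic energy above the minimum at the reactant end of the path at ωB97M-V/def2-TZVP//B3LYP-D3(BJ)/def2-SVP in the gas phase was 4.2 kcal/mol too low.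

That leaves the look of the saddle point, which comes down to how far each bond has moved. By bond order is meant the Wiberg bond order in the IAO basis, by charge the IAO charge, at B3LYP-D3(BJ)/def2-SVP. The calculation has a bond order of 0.25 for C6-S8 at the transition state and a bond order of 0.44 for C4-O3. The neighbouring bonds show a bond order of 1.31 for C9-C4, a bond order of 1.13 for O3-S8 and a bond order of 2.52 for C6-C9. The sulfur atom has S8 with a charge of 0.33 e at the reactant end of the path and S8 with a charge of 0.62 e at the transition state. The oxygen atom has O3 with a charge of -0.50 e at the reactant end of the path and O3 with a charge of -0.65 e at the transition state. In terms of progress, C6-S8 has covered 31% of the way to its product bond order, and C4-O3 has covered 53% of the way to its product bond order. The two forming and breaking bonds have made 42% of their change in bond order on average. At the transition state, C6-S8 is less advanced than C4-O3. The blind forecast that the transition state would be early does not hold: the saddle point is central.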